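The forecaster had the drawn structures, the list of bonds that change, and the method; it had no energy, no distance and no bond order from the calculation. The starting material is `C=C(N)[C:7]12[CH:5]=[C:4](O)[N:8]1O2`. In it C7 is a carbon without hydrogen that carries the aminovinyl group and belongs to two small rings at once. One small ring is made of C7, the ring oxygen and N8. The other is made of C7, N8, C4 and C5. C4 bears the hydroxyl group. The product is `C=C(N)[c:7]1[cH:5][c:4](O)[n:8]o1`, a single ring running through the oxygen, N8, C4, C5 and C7. Only one bond is cut on the way: C7-N8 breaks.

From these drawings the forecaster reasoned that opening two small rings into one conjugated ring should release a great deal of energy. It reasoned that the aminovinyl group on C7 could support whatever character develops at that carbon as the bond stretches. The hydroxyl group and the neighbouring double bond were thought to do the same for N8. The forecaster argued that the two ends stay tied within a ring, so that the atoms would need to move only along the stretch and a flattening at C7. Since the step should be so strongly downhill, the forecaster expected the transition state to come early. It expected the bond to be only somewhat stretched there. The forecaster thought the barrier would be low but present, because the electrons of the breaking bond would have to reorganize into the ring's pi system.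

Now the calculated geometry. The calculation starts with C7-N8 at 1.46 Å at the reactant end of the path, and the saddle point shows C7-N8 at 1.86 Å at the transition state. On that distance, the forecast of 1.95 Å for C7-N8 was 0.09 Å too long, which counts as a hit.

How far has the bond come by then? A word on the measures: the bond orders are of Wiberg's kind, in the IAO basis and the charges are IAO charges, at B3LYP-D3(BJ)/def2-SVP. The calculation gives a bond order of 0.41 for C7-N8 at the transition state, and C7-N8 has covered 63% of the way to its product bond order. The ring bonds next to it show a bond order of 1.02 for C7-C5, a bond order of 1.52 for C4-C5 and a bond order of 1.11 for C4-N8. According to the calculation, along the path the bonds change in one stage. The charges at the two ends of the breaking bond can be followed as well: the calculation has C7 with a charge of 0.33 e at the reactant end of the path and N8 with a charge of -0.18 e. At the saddle point it gives C7 with a charge of 0.41 e at the transition state and N8 with a charge of -0.33 e. On the position of the saddle point along the path, the blind forecast that the transition state would be early does not hold: the saddle point is late.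

That leaves the energies, and a convention for them: unless something else is named, an energy here is an electronic energy at M06-2X/def2-TZVP on geometries from B3LYP-D3(BJ)/def2-SVP in the gas phase, and a barrier is counted from the minimum at the reactant end of the path. For the whole step the calculation gives a reaction energy in electronic energy between the minima at the two ends of the path at M06-2X/def2-TZVP//B3LYP-D3(BJ)/def2-SVP in the gas phase that comes to -69.4 kcal/mol. The climb was evaluated with three functionals. The calculation gives a 15.6 kcal/mol barrier in electronic energy above the minimum at the reactant end of the path at B3LYP-D3(BJ)/def2-SVP in the gas phase. Next comes an 18.2 kcal/mol barrier in electronic energy above the minimum at the reactant end of the path at ωB97M-V/def2-TZVP//B3LYP-D3(BJ)/def2-SVP in the gas phase. The third value from the calculation is a 19.3 kcal/mol barrier in electronic energy above the minimum at the reactant end of the path at M06-2X/def2-TZVP//B3LYP-D3(BJ)/def2-SVP in the gas phase. On the barrier, the blind forecast of 13.0 kcal/mol for the barrier in electronic energy above the minimum at the reactant end of the path at M06-2X/def2-TZVP//B3LYP-D3(BJ)/def2-SVP in the gas phase was 6.3 kcal/mol too low.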